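The acetyl member is drawn as `CC(=O)/[CH:1]=[N+:8](/C)[O-:9].[CH:4]#[CH:6]>>CC(=O)[C@@H:1]1[N:8](C)[O:9][CH:6]=[CH:4]1`, the 2-fluorophenyl member as `C/[N+:8]([O-:9])=[CH:1]/c1ccccc1F.[CH:4]#[CH:6]>>C[N:8]1[O:9][CH:6]=[CH:4][C@@H:1]1c1ccccc1F`. The two reactions shown share their class: either one, taken from left to right as drawn, is a 1,3-dipolar cycloaddition of a nitrone to an alkyne.

In the acetyl member and the 2-fluorophenyl member alike, the left-hand side holds two molecules: a nitrone, in which C1 is double-bonded to N8, N8 bears a methyl group and a formal positive charge, and O9 bears a formal negative charge; and ethyne, with its triple bond C4-C6. The right-hand side of each holds one molecule, a five-membered ring of C1, C4, C6, O9 and N8, with no formal charges. That ring has two bonds that the left-hand side lacks: C1-C4 and O9-C6. C1-N8 drops to a single bond, and C4-C6, a triple bond on the left-hand side, is a double bond on the right-hand side. No pair of atoms bonded on the left-hand side is parted on the right-hand side. The one group changed is the group on C1: an acetyl group in the acetyl member, a 2-fluorophenyl group in the 2-fluorophenyl member. On both sides of each reaction this group sits on C1 itself, an atom whose bonds change, attached through the carbonyl carbon of the acetyl group or through a ring carbon of the 2-fluorophenyl group. The fluorine stands further off, on the phenyl carbon next to the one bonded to C1.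

The reaction energies compared are electronic ones, from the single level B3LYP-D3(BJ)/def2-SVP; lower means further towards the negative; at 1.0 kcal/mol or less apart, two reaction energies are too close to call; a reaction energy is, for both members, the difference between the separate, relaxed molecules of the two sides, left-hand side subtracted from right-hand side; the four numbers rest on the structures optimised in the gas phase. Taken in the gas phase, the reaction energy is -48.0 kcal/mol in the acetyl member's case and -44.9 kcal/mol in the 2-fluorophenyl member's; the acetyl member's reaction energy is the lower of the two, by 3.1 kcal/mol. In a conductor-like polarizable continuum model of toluene, -45.2 kcal/mol is computed as the reaction energy of the acetyl member, -42.2 kcal/mol as that of the 2-fluorophenyl member; the difference comes to 3.0 kcal/mol, and the lower value belongs to the acetyl member. The 2-fluorophenyl member's reaction energy less the acetyl member's equals the energy of an exchange on paper, in which the 2-fluorophenyl member's reaction runs forwards and the acetyl member's backwards. The acetyl member's reaction energy shifts by +2.8 kcal/mol between the gas phase and the conductor-like model of toluene; the 2-fluorophenyl member's shifts by +2.7 kcal/mol; the difference reads +3.1 kcal/mol in the gas phase and +3.0 kcal/mol in the conductor-like model of toluene and so changes by 0.1 kcal/mol. In this class, where 482 pairs of 461 reactions are counted, the median shift of a reaction energy is 2.9 kcal/mol in size, the median change of a difference 0.2 kcal/mol; eight in ten differences change by 0.5 kcal/mol or less; a lower member can be named in the gas phase in 315 pairs: in the conductor-like model of toluene the same member is lower in 299, the other in none, and the call is too close in 16; this pair was itself counted for the class. In the case of one more pair from this class, carry the difference in the gas phase over unchanged; eight times out of ten the difference in the conductor-like model of toluene lies within 0.5 kcal/mol of that; the lower member stays the lower in 299 of 315 pairs that can be ranked; one reaction energy alone shifts by 2.9 kcal/mol in the median, at least double the 0.2 kcal/mol of a difference; what is measured is the change of medium, not the error of the continuum model. This pair: a change of 0.1 kcal/mol in the difference, within the 0.5 kcal/mol that covers eight pairs in ten; in the gas phase as in the conductor-like model of toluene, the lower reaction energy belongs to the acetyl member.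

How often such an estimate holds was counted on some computed cases of the class; for further cases it may hold less often.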